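The forecaster pictured both hydrogens in flight at once on seeing this pair: `FC(F)[CH2:9][OH:6].FC(F)(F)[C:2](c1ccoc1)=[O:5]>>FC(F)[CH:9]=[O:6].FC(F)(F)[C@@H:2](c1ccoc1)[OH:5]`.

The step drawn here, read from left to right, is an uncatalysed transfer of two hydrogens from an alcohol to a carbonyl group. Partner A is `[OH:6][CH2:9]C(F)F`, which bears H6, O6, H9 and C9, and partner B is `[O:5]=[C:2](c1ccoc1)C(F)(F)F`, which bears C2 and O5.

Let us read the board together. C9 carries H9, a difluoromethyl group and the hydroxyl oxygen O6 with its H6. C2 is a carbonyl carbon, double-bonded to O5, and it carries a trifluoromethyl group. The other substituent on that carbon is a ring of five atoms, one of them oxygen. Two bonds form, H9-C2 and H6-O5, and two break, H9-C9 and O6-H6. C9-O6 rises to a double bond and C2-O5 drops to a single bond.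

Now we follow the forecaster from these structures. The forecaster reasoned that the electronics of the two partners alone must carry the barrier, with no metal or acid present. It expected the trifluoromethyl group and the ring to make C2 a very strong hydride acceptor, but it was mistaken about the ring, an electron-rich furan that donates into the carbonyl group. It expected O5 to be a reasonably willing proton acceptor. In the forecaster's view, both features should lower the barrier relative to a plain ketone. The forecaster reasoned that the difluoromethyl group should pull electron density from C9 and make H9 a poor hydride. It thought the aldehyde formed should be destabilized by the adjacent fluorines. It judged that the donor half would be reluctant. It expected the strong acceptor to pull the barrier down a little from what a neutral pair would give. The forecaster concluded that these opposing pushes should put the transition state near the middle of the path, with neither hydrogen fully transferred. The forecaster expected H9-C9 to be stretched well beyond normal and still unbroken. It reasoned that O6-H6 should be stretched less, because proton motion between oxygens should lag the hydride shift and be easier.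

Now we go to the saddle point itself. In the calculation there is a single imaginary frequency of 1381i cm-1, and the path has a single stage.

We begin on the carbon that gives up its hydrogen, with an H9-C9 distance of 1.11 Å at the reactant end of the path. At the transition state we have an H9-C9 distance of 1.33 Å at the transition state. The forecast of 1.38 Å for H9-C9 is 0.05 Å longer than the calculated value and counts as a hit.

Next we look at the hydroxyl group, which starts from an O6-H6 distance of 0.97 Å at the reactant end of the path. The optimised saddle point has an O6-H6 distance of 1.25 Å at the transition state. The forecast of 1.15 Å for O6-H6 is 0.10 Å shorter than the calculated value and counts as a hit.

The two forming bonds come next, and at the transition state we find an H9-C2 distance of 1.36 Å and an H6-O5 distance of 1.14 Å. The product end has an H9-C2 distance of 1.11 Å at the product end of the path and an H6-O5 distance of 0.97 Å.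

How high is the climb? Unless something else is named, an energy here is an electronic energy with zero-point energy at M06-2X/def2-TZVP on geometries from B3LYP-D3(BJ)/def2-SVP in the gas phase and a barrier is counted from the complex of the two partners. We write up a barrier of 23.0 kcal/mol in electronic energy above the separated molecules at B3LYP-D3(BJ)/def2-SVP in the gas phase as a first figure. The figure we want on the board is a barrier of 33.1 kcal/mol in electronic energy with zero-point energy above the complex of the two partners at M06-2X/def2-TZVP//B3LYP-D3(BJ)/def2-SVP in the gas phase. The blind forecast of 33.0 kcal/mol for the barrier in electronic energy with zero-point energy above the complex of the two partners at M06-2X/def2-TZVP//B3LYP-D3(BJ)/def2-SVP in the gas phase lies 0.1 kcal/mol under the calculated value and counts as a hit. For the step as a whole we have a reaction energy of 6.1 kcal/mol in electronic energy with zero-point energy between the minima at the two ends of the path at M06-2X/def2-TZVP//B3LYP-D3(BJ)/def2-SVP in the gas phase.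

What does it cost to bend the two partners into shape at the saddle point? The electronic distortion energy of partner B at B3LYP-D3(BJ)/def2-SVP in the gas phase, 16.3 kcal/mol, is smaller than that of partner A, 56.6 kcal/mol. Against that cost stands an electronic interaction energy of -49.8 kcal/mol between the two distorted partners at the transition state at B3LYP-D3(BJ)/def2-SVP in the gas phase.

Now the frontier orbitals of the two partners. The gap from the HOMO of partner A to the LUMO of partner B at B3LYP-D3(BJ)/def2-SVP, 5.7 eV, is smaller than the gap from the HOMO of partner B to the LUMO of partner A at B3LYP-D3(BJ)/def2-SVP, 8.7 eV.

Which way does charge travel? The bond orders are of Wiberg's kind, in the IAO basis and the charges are IAO charges, at B3LYP-D3(BJ)/def2-SVP. Partner A has given up 0.18 e of charge at the transition state, and partner B has taken up 0.18 e of charge at the transition state.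

We turn to the bonds themselves. At the transition state the breaking pair shows H9-C9 with a bond order of 0.47 at the transition state and O6-H6 with a bond order of 0.37. The forming pair shows H9-C2 with a bond order of 0.43 and H6-O5 with a bond order of 0.49. The two carbon-oxygen bonds show C9-O6 with a bond order of 1.35 and C2-O5 with a bond order of 1.26.

How far has each bond come? H9-C9 has made 49% of its change in bond order, and H9-C2 has made 48% of its change in bond order. At the transition state, H9-C9 and H9-C2 are about equally far along. O6-H6 has made 57% of its change in bond order at the transition state, and H6-O5 has made 58% of its change in bond order. H6-O5 and O6-H6 are about equally far along at the transition state. The guess that O6-H6 would be stretched less than H9-C9, with the proton lagging the hydride shift, does not hold. The four forming and breaking bonds have made 53% of their change in bond order on average at the transition state. The blind forecast that the transition state would be central holds: this is a central transition state.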